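`C/[N:8]=[CH:3]/[CH:4]=[CH:1]\[O:6][C:2](=O)c1ccc(C#N)cc1`

Both reactants are built on one chain. A methyl group sits on the imine nitrogen N8, N8 is doubly bonded to C3, C3 is joined to C4, C4 is doubly bonded to C1, and C1 carries the oxygen O6. On O6 stands an acyl group whose carbonyl carbon is C2. The two reactants are `C/[N:8]=[CH:3]/[CH:4]=[CH:1]\[O:6][C:2](=O)c1ccc(C#N)cc1` and `C/N=C/C=C\OC(=O)C[Si](C)(C)C`.

In the step N8-C2 forms and O6-C2 breaks. C3-C4 rises to a double bond. C1-O6 rises to a double bond as well. N8-C3 drops to a single bond, and C4-C1 drops to a single bond. The one difference is the group on C2: 4-cyanophenyl in one member, (trimethylsilyl)methyl in the other. It stands directly on the atom that gains the bond to N8 and loses the bond to O6.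

What should that group do to the step? The forecaster pictured N8 attacking C2 and negative charge gathering on the carbonyl oxygen. It reasoned that the (trimethylsilyl)methyl group would push electron density into the carbonyl and leave C2 a poorer target. The forecaster reasoned that the 4-cyanophenyl group would pull electron density out of the carbonyl through the ring and the cyano group. That pull should make C2 a better target for N8 and should steady the negative charge on the carbonyl oxygen. The forecaster expected the 4-cyanophenyl member to have the lower barrier, and it guessed the size of the gap as well.

The level is ωB97M-V/def2-TZVP//B3LYP-D3(BJ)/def2-SVP in the gas phase and the energies are given in electronic energy, unless something else is named; a barrier is counted from the reactant at its lowest located minimum. The ordering of the two members: the blind forecast that the 4-cyanophenyl member would have the lower barrier holds: the barrier in electronic energy above the reactant at its lowest located minimum at ωB97M-V/def2-TZVP//B3LYP-D3(BJ)/def2-SVP in the gas phase for the 4-cyanophenyl member, 12.9 kcal/mol, is lower than that for the (trimethylsilyl)methyl member, 16.7 kcal/mol. The blind forecast of 2.5 kcal/mol for the gap by which the 4-cyanophenyl member would lie below the other, both barriers taken in electronic energy above the reactant at its lowest located minimum at ωB97M-V/def2-TZVP//B3LYP-D3(BJ)/def2-SVP in the gas phase, came out 1.3 kcal/mol too small, which counts as a hit. From one member to the other, the barrier in electronic energy above the reactant at its lowest located minimum at ωB97M-V/def2-TZVP//B3LYP-D3(BJ)/def2-SVP in the gas phase of the 4-cyanophenyl member lies 3.8 kcal/mol below that of the (trimethylsilyl)methyl member.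

What do the two transition states look like? Charges are IAO charges and bond orders are Wiberg bond orders in the IAO basis, at B3LYP-D3(BJ)/def2-SVP. The changed group stands on C2, where N8-C2 forms and O6-C2 breaks. The atoms to look at are N8, O6 and C2. The two members are about the same in the share of its change in bond order that N8-C2 has made, the share of its change in bond order that O6-C2 has made, the charge on N8, the charge on O6 and the charge on C2, all at the transition state.

Where on the path do these saddle points stand? The transition state is early in both members.

Where does the step end? The products are `CN(/C=C\C=O)C(=O)c1ccc(C#N)cc1` and `CN(/C=C\C=O)C(=O)C[Si](C)(C)C`. The reaction energy in electronic energy between the separate, relaxed molecules of the two sides at ωB97M-V/def2-TZVP//B3LYP-D3(BJ)/def2-SVP in the gas phase for the (trimethylsilyl)methyl member, -3.3 kcal/mol, and that for the 4-cyanophenyl member, -3.2 kcal/mol, are about the same.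

What do the barriers look like at the level that gave the geometries? The barrier in electronic energy above the reactant at its lowest located minimum at B3LYP-D3(BJ)/def2-SVP in the gas phase for the 4-cyanophenyl member, 11.4 kcal/mol, is lower than that for the (trimethylsilyl)methyl member, 13.7 kcal/mol.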